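Start from the drawing, which gives the reaction of the cyclopropyl member: `c1ccc([C:5]#[N+:7][S-:9])cc1.C1CC1[CH:4]=[CH2:8]>>c1ccc([C:5]2=[N:7][S:9][CH2:8][C@H:4]2C2CC2)cc1`. In the 2-fluorophenyl member the alkene is `[CH2:8]=[CH:4]c1ccccc1F`, and the other partner, `[S-:9][N+:7]#[C:5]c1ccccc1`, stays as it is. What can a careful reader take from these structures alone? C5-C4 and S9-C8 form, C4-C8 drops to a single bond, and C5-N7 drops to a double bond. The product is drawn with a five-membered ring. The group that varies stands on C4, an atom that gains a bond. The phenyl ring on C5 is common to both members, and C8 bears no group in either alkene.

The drawing leaves the real questions open. How high is the barrier with each group? Does the change on C4 touch only the bond at that atom, or does it also reach S9-C8, one bond further off? Where does each reaction end?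

Heights need a convention, and it has to be fixed before any energy is quoted: energies are given in electronic energy at ωB97M-V/def2-TZVP//B3LYP-D3(BJ)/def2-SVP in the gas phase and a barrier is counted from the separated molecules, unless something else is named. In the calculation, going from the cyclopropyl member to the 2-fluorophenyl member lowers the barrier in electronic energy above the separated molecules at ωB97M-V/def2-TZVP//B3LYP-D3(BJ)/def2-SVP in the gas phase by 5.7 kcal/mol, from 10.8 kcal/mol to 5.1 kcal/mol.

A gap between two barriers says what happens to the height and leaves the transition states to be examined. Their description needs terms of its own: by bond order is meant the Wiberg bond order in the IAO basis, by charge the IAO charge, at B3LYP-D3(BJ)/def2-SVP. Where on the path do these saddle points stand? Here the transition state is early in both members.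

The natural place to begin is the new bond at the carbon that carries the group. Does C5-C4 stand apart from S9-C8 in the cyclopropyl member? The computed structure answers that at the transition state of the cyclopropyl member, C5-C4 and S9-C8 are about equally far along. Set the two members side by side, and the two members are about the same in the share of its change in bond order that C5-C4 has made, the charge on C5, the charge on S9 and the charge on C8, all at the transition state.

Attention then passes to the bond at the other alkene carbon, S9-C8. How far has it come with each group? The share of its change in bond order that S9-C8 has made at the transition state of the 2-fluorophenyl member, 36%, is larger than that at the transition state of the cyclopropyl member, 30%.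

C4 itself has still to be checked, as the atom that bears the change. The calculation has C4 with a charge of -0.15 e at the transition state of the cyclopropyl member, and beside it C4 with a charge of -0.17 e at the transition state of the 2-fluorophenyl member.

What about the far end of the path, with both rings closed? The reaction energy in electronic energy between the separate, relaxed molecules of the two sides at ωB97M-V/def2-TZVP//B3LYP-D3(BJ)/def2-SVP in the gas phase for the 2-fluorophenyl member, -51.7 kcal/mol, is lower than that for the cyclopropyl member, -50.6 kcal/mol.

One doubt remains: how much of the barrier gap hangs on the method? The barrier in electronic energy above the separated molecules at B3LYP-D3(BJ)/def2-SVP in the gas phase for the cyclopropyl member, 7.0 kcal/mol, is higher than that for the 2-fluorophenyl member, 1.6 kcal/mol.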